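Two bonds have to break in `C[C@@:4]1(c2cccnc2)[CH2:3][C:2](=O)[O:1]1>>C[C:4](c1cccnc1)=[CH2:3].O=[C:2]=[O:1]`: C3-C2 and C4-O1. As drawn, from left to right, this step is a loss of carbon dioxide from a beta-lactone ([2+2] cycloreversion to an alkene).

The left side holds one molecule, built on a four-membered ring of three carbons and one oxygen, with a carbonyl oxygen on the ring carbon next to the ring oxygen. That carbonyl carbon is C2, bonded to the ring oxygen O1 and to the methylene carbon C3. C4 is bonded to C3 and O1, and it also carries a methyl group and a pyridine ring, attached through a ring carbon one atom removed from the nitrogen. These four different partners make C4 the stereocentre of the reactant. The right side holds two separate molecules. One is carbon dioxide, made up of C2, O1 and the former carbonyl oxygen. The other is an alkene in which C3 is the methylene end and C4 bears the methyl group and the pyridine ring. No bond joins atoms that were apart in the reactant: C3-C4 rises to a double bond, and O1-C2 rises to a double bond. C4 has three neighbours on the product side, and its stereocentre is gone.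

By reaction energy is meant the difference between the separate, relaxed molecules of the two sides; the energies are electronic, in the gas phase; the geometries come from B3LYP-D3(BJ)/def2-SVP and stay the same at both levels. For this step the calculation gives a reaction energy of -8.8 kcal/mol at B3LYP-D3(BJ)/def2-SVP and of -7.3 kcal/mol at ωB97M-V/def2-TZVP: the reaction energy shifts by +1.5 kcal/mol. In this class, with 172 steps counted, the shift has its median at +1.2 kcal/mol; +0.3 kcal/mol to +1.7 kcal/mol holds eight of ten; this step is among those counted and lies inside that span. As to a further step of the class, the estimate of the reaction energy at ωB97M-V/def2-TZVP is the value at B3LYP-D3(BJ)/def2-SVP plus 1.2 kcal/mol, allowing 0.9 kcal/mol (how far that span reaches from its median); the margin is on the shift between the two levels alone, not on how accurate either level is; the margin, 0.9 kcal/mol, is more than half of the median's 1.2 kcal/mol: the rule tells which way the reaction energy shifts rather than by how much. For this step the rule yields -8.8 kcal/mol plus 1.2 kcal/mol, that is -7.6 kcal/mol, where ωB97M-V/def2-TZVP gives -7.3 kcal/mol; the difference, 0.3 kcal/mol, is inside the margin; if the 1.2 kcal/mol is left out, the gap comes to 1.5 kcal/mol.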